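Look at the two molecules as drawn before you think about any energy. The diene is `C=CC(=C)C(F)(F)F`, written with labels as `FC(F)(F)[C:8]([CH:7]=[CH2:4])=[CH2:2]`. Its trifluoromethyl group sits on C8, an inner carbon of the four-carbon chain, while C2 and C4 are the two methylene ends. The partner is `O=C1[CH:1]=[CH:6]CO1`, a five-membered ring that holds an ester group. In that ring C1 stands next to the carbonyl carbon and C6 next to the ring methylene.

What has to happen? C4-C1 forms and C2-C6 forms. C7-C8 rises to a double bond. C4-C7, C8-C2 and C1-C6 each drop to a single bond. The reacting atoms form a ring of six at the transition state, and the path treated is the exo one. The product is `O=C1OC[C@@H]2CC(C(F)(F)F)=CC[C@H]12`.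

How high would you set the climb from the drawings alone? The forecaster reasoned that the trifluoromethyl group pulls electrons out of the diene and makes it a poor donor. It thought that the ester group leaves the other partner short of electrons as well, so that the pair should be badly suited to each other. The forecaster expected the substituents on C1 and C6 to get in the way of the new bonds too. For the reaction energy the forecaster argued that two pi bonds turning into two sigma bonds should release energy, but that the fusion of the new ring to the lactone should take part of it back.

Now you need a convention: energies are given in electronic energy at ωB97M-V/def2-TZVP//B3LYP-D3(BJ)/def2-SVP in the gas phase, unless something else is named, and a barrier is counted from the separated molecules. For this saddle point the calculation arrives at a barrier of 19.1 kcal/mol in electronic energy above the separated molecules at ωB97M-V/def2-TZVP//B3LYP-D3(BJ)/def2-SVP in the gas phase. On the height of the climb, the blind forecast of 27.0 kcal/mol for the barrier in electronic energy above the separated molecules at ωB97M-V/def2-TZVP//B3LYP-D3(BJ)/def2-SVP in the gas phase lies 7.9 kcal/mol over the calculated value. Next comes a reaction energy in electronic energy between the separate, relaxed molecules of the two sides at ωB97M-V/def2-TZVP//B3LYP-D3(BJ)/def2-SVP in the gas phase that comes to -47.0 kcal/mol. The blind forecast of -33.0 kcal/mol for the reaction energy in electronic energy between the separate, relaxed molecules of the two sides at ωB97M-V/def2-TZVP//B3LYP-D3(BJ)/def2-SVP in the gas phase lies 14.0 kcal/mol over the calculated value.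

Is that barrier the one number this saddle point can carry? Change the level and see: keeping the structures of the saddle point and of the minima on both sides as B3LYP-D3(BJ)/def2-SVP gave them, the barrier in electronic energy above the separated molecules in the gas phase is 12.3 kcal/mol at B3LYP-D3(BJ)/def2-SVP, 21.3 kcal/mol at B3LYP/6-31G(d), 10.7 kcal/mol at PBE0-D3(BJ)/def2-SVP, 13.6 kcal/mol at PBE0-D3(BJ)/def2-TZVP and 19.1 kcal/mol at ωB97M-V/def2-TZVP. Take the shifts one at a time. In electronic energy in the gas phase, the change from B3LYP-D3(BJ)/def2-SVP to B3LYP/6-31G(d)//B3LYP-D3(BJ)/def2-SVP raises the barrier, counted from the separated molecules, by 9.0 kcal/mol. In electronic energy in the gas phase, the change from B3LYP-D3(BJ)/def2-SVP to PBE0-D3(BJ)/def2-SVP//B3LYP-D3(BJ)/def2-SVP lowers the barrier, counted from the separated molecules, by 1.6 kcal/mol. In electronic energy in the gas phase, the change from B3LYP-D3(BJ)/def2-SVP to PBE0-D3(BJ)/def2-TZVP//B3LYP-D3(BJ)/def2-SVP raises the barrier, counted from the separated molecules, by 1.3 kcal/mol.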